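The bonds to be made and broken are read from the labelled atoms of this reaction: `CC(C)[C:8]1=[CH:9][CH2:5][S:2](=O)(=O)[C@H:3]1C>>CC(C)/[C:8]([CH:9]=[CH2:5])=[CH:3]\C.O=[S:2]=O`. As drawn, from left to right, this step is a cheletropic loss of sulfur dioxide from a 3-sulfolene to a diene.

The two bonds to break are C5-S2 and C3-S2, the two links that hold S2 in the ring. The reactant is a five-membered ring of four carbons and one sulfur, running C8, C9, C5, S2, C3 and back to C8. S2 carries two oxygens, each doubly bonded. C5 is a methylene carbon with two hydrogens. C3 carries one hydrogen and a methyl group and is the one stereocentre of the reactant, with its configuration given in the drawing. C8 carries an isopropyl group and no hydrogen, and C9 carries one hydrogen. The one double bond between ring carbons is C8-C9, and it joins the two ring carbons that have no bond to sulfur.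

C5-S2 breaks and C3-S2 breaks, and the sulfur departs with its two oxygens as sulfur dioxide. No pair of atoms that is unbonded in the reactant is bonded in the products. C5-C9 rises to a double bond, C8-C3 rises to a double bond, and C9-C8 drops to a single bond. The open-chain diene that results has C5 as a methylene end. C3 now bears one hydrogen and its methyl group in a planar double-bond carbon and is no longer a stereocentre. The drawing places that methyl group on the same side of C8-C3 as the isopropyl group on C8.

On geometries from B3LYP-D3(BJ)/def2-SVP throughout: electronic energies in the gas phase, with barriers from the reactant at its lowest located minimum. This step's barrier reads 19.7 kcal/mol at B3LYP-D3(BJ)/def2-SVP and 33.9 kcal/mol at ωB97M-V/def2-TZVP, a move by +14.2 kcal/mol. Of its class 477 steps are computed alike: for them that move has a median of +14.2 kcal/mol, and eight of ten lie between +13.2 kcal/mol and +15.4 kcal/mol: this step lies inside that span. A next step of this class computed alike: its barrier at B3LYP-D3(BJ)/def2-SVP plus the class's median, give or take 1.2 kcal/mol, is what to expect at ωB97M-V/def2-TZVP: it held in eight of ten or more of these steps. Tried on this step: 33.9 kcal/mol expected, 33.9 kcal/mol found at ωB97M-V/def2-TZVP: off by 0.0 kcal/mol, inside the allowance.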